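`C1C[C:4](=[O+:9][O-:3])C1.CC(C)[OH:2]`

The bonds to make are C4-O2 and O3-H2, and the bond to break is O2-H2, all in the reaction as drawn: `C1C[C:4](=[O+:9][O-:3])C1.CC(C)[OH:2]>>CC(C)[O:2][C:4]1([O:9][OH:3])CCC1`. As drawn, from left to right, this step is an addition of the O-H bond of a single water or alcohol molecule across a carbonyl oxide, computed in the gas phase.

On the left stands the carbonyl oxide built on a four-membered carbon ring: C4, one of the ring atoms, carries O9 by a double bond. O9 bears a formal plus charge and is singly bonded to O3, the end atom of the chain, which bears a formal minus charge. Beside it stands isopropyl alcohol, `CC(C)[OH:2]`, in which O2 is bonded to the central carbon of the isopropyl group and to H2. On the product side there is one neutral molecule, `CC(C)[O:2][C:4]1([O:9][OH:3])CCC1`. H2 passes from O2 to O3, and the new O3-H2 bond completes a hydroperoxide group, with O9 and O3 linked to each other and H2 on the end. O2, with its isopropyl group, is now bonded to C4 through the new C4-O2 bond. C4-O9 drops to a single bond, and both formal charges are gone. C4 carries four single bonds: to its two ring neighbours, to O2 and to O9.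

Electronic energies in the gas phase are used throughout; each reaction energy is taken between the separate, relaxed molecules of the two sides; the two levels differ in how the energy is computed, not in the structures: the geometries are those of B3LYP-D3(BJ)/def2-SVP. For this step the calculation gives a reaction energy of -51.7 kcal/mol at M06-2X/def2-TZVP and of -50.5 kcal/mol at ωB97M-V/def2-TZVP, a shift of +1.2 kcal/mol. For this class (124 counted steps), the shift has its median at +1.6 kcal/mol; +0.6 kcal/mol to +2.2 kcal/mol holds eight of ten; this step, one of those counted, lies inside that span. On a further step of the class, its reaction energy at M06-2X/def2-TZVP plus 1.6 kcal/mol stands for the one at ωB97M-V/def2-TZVP; 1.0 kcal/mol is the margin (how far that span reaches from its median); such a margin covers the move from one level to the other and says nothing of the error left at the second; 1.0 kcal/mol of margin on a median of 1.6 kcal/mol is more than half: what carries to a further step is the direction of the shift more than its size. This step by the rule: -51.7 kcal/mol plus 1.6 kcal/mol comes to -50.1 kcal/mol, where ωB97M-V/def2-TZVP gives -50.5 kcal/mol; the difference, 0.4 kcal/mol, is inside the margin; the rule aside, 1.2 kcal/mol separates the value at M06-2X/def2-TZVP from the value at ωB97M-V/def2-TZVP.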